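`COC(=O)OC[C:8]#[CH:6].C[S:1][OH:3]`

Two bonds have to form, C6-H3 and C8-S1, and one has to break, O3-H3, in the step `COC(=O)OC[C:8]#[CH:6].C[S:1][OH:3]>>COC(=O)OC[C:8](=[CH2:6])[S@@:1](C)=[O:3]`. As drawn, from left to right, this step is a syn addition of a sulfenic acid to an alkyne over five centres, giving the vinyl sulfoxide. Read off the drawing, H3 leaves O3 and ends on C6, the terminal carbon of the alkyne; S1 attaches to C8, the inner carbon, which carries the methylene group of the carbonate chain. The sulfur keeps O3 and its methyl group throughout.

Before anyone quotes a barrier for this, three things have to be known. How high is the saddle point? In which kind of energy is that height meant? And from which zero is it counted? Each of these questions has several correct answers for one and the same saddle point.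

The convention has to come first: unless something else is named, barriers are counted from the separated molecules and given in electronic energy, in the gas phase, at ωB97M-V/def2-TZVP//B3LYP-D3(BJ)/def2-SVP. On that convention the step faces a 10.7 kcal/mol barrier in electronic energy above the separated molecules at ωB97M-V/def2-TZVP//B3LYP-D3(BJ)/def2-SVP in the gas phase.

That figure treats the nuclei as resting. What happens once they carry their zero-point motion? The step then faces a 9.4 kcal/mol barrier in electronic energy with zero-point energy above the separated molecules at ωB97M-V/def2-TZVP//B3LYP-D3(BJ)/def2-SVP in the gas phase. What does enthalpy make of it? The calculation arrives at an 8.8 kcal/mol barrier in enthalpy above the separated molecules at ωB97M-V/def2-TZVP//B3LYP-D3(BJ)/def2-SVP in the gas phase. The next question is free energy, where the treatment has to be named too: the harmonic form gives a 22.0 kcal/mol barrier in free energy (harmonic, 1 atm) above the separated molecules at ωB97M-V/def2-TZVP//B3LYP-D3(BJ)/def2-SVP in the gas phase. Does the handling of the low modes matter? Handled after Grimme, they give a 22.5 kcal/mol barrier in free energy (low modes after Grimme, 1 atm) above the separated molecules at ωB97M-V/def2-TZVP//B3LYP-D3(BJ)/def2-SVP in the gas phase.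

Which standard state is meant? The standard state of a free energy for dissolved species is the fixed reference concentration at which every species is taken to stand. Taken at that reference, the step faces a 20.1 kcal/mol barrier in free energy (harmonic, 1 M) above the separated molecules at ωB97M-V/def2-TZVP//B3LYP-D3(BJ)/def2-SVP in the gas phase. The same reference with the low modes handled after Grimme brings a 20.7 kcal/mol barrier in free energy (low modes after Grimme, 1 M) above the separated molecules at ωB97M-V/def2-TZVP//B3LYP-D3(BJ)/def2-SVP in the gas phase.

So far every count has started from the separated molecules. Two partners can also meet in a complex, and that complex can serve as a zero of its own. Counted from it, the step faces a 19.8 kcal/mol barrier in electronic energy above the complex of the two partners at ωB97M-V/def2-TZVP//B3LYP-D3(BJ)/def2-SVP in the gas phase. In free energy, the same complex gives a 19.2 kcal/mol barrier in free energy (harmonic, 1 atm) above the complex of the two partners at ωB97M-V/def2-TZVP//B3LYP-D3(BJ)/def2-SVP in the gas phase. How far apart do the two zeros lie? Counted from the complex of the two partners the barrier in electronic energy at B3LYP-D3(BJ)/def2-SVP in the gas phase is 13.2 kcal/mol higher than counted from the separated molecules. One caution: in a basis of this size each partner borrows the other's basis functions once the two are close, which lowers the complex and the transition state by a few kcal/mol against the separated molecules (basis-set superposition).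

Where does the step lead? The path shows a reaction energy that comes to -16.2 kcal/mol in electronic energy between the minima at the two ends of the path at B3LYP-D3(BJ)/def2-SVP in the gas phase. It also shows a reaction energy that comes to -24.3 kcal/mol in electronic energy between the minima at the two ends of the path at ωB97M-V/def2-TZVP//B3LYP-D3(BJ)/def2-SVP in the gas phase.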